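`CO[C:2]([O:1][CH2:7][C:9](c1cccc(F)c1)=[CH2:4])=[S:6]>>CO[C:2](=[O:1])[S:6][CH2:4][C:9](c1cccc(F)c1)=[CH2:7]`

`CO[C:2]([O:1][CH2:7][C:9](C1CCCC1)=[CH2:4])=[S:6]>>CO[C:2](=[O:1])[S:6][CH2:4][C:9](C1CCCC1)=[CH2:7]`

Read from left to right, both reactions drawn here are of one class: each is a [3,3] rearrangement of an O-allylic thiono compound to the S-allylic thiolo compound, drawn as one step.

The reacting framework is common to both reactions: C2 bears a methoxy group, a double bond to S6 and a single bond to O1, and O1 is joined to the methylene carbon C7. C7 is bonded to C9, and C9 carries a double bond to the terminal methylene carbon C4. S6, C2, O1, C7, C9 and C4 make up an open chain of six atoms. In the same step, the new bond S6-C4 forms and the bond O1-C7 breaks. C2-O1 rises to a double bond, S6-C2 drops to a single bond, C7-C9 rises to a double bond and C9-C4 drops to a single bond. The one group that is changed stands on C9. In the 3-fluorophenyl member it is a benzene ring joined to C9 through one ring carbon, with fluorine meta to that carbon. In the cyclopentyl member it is a saturated five-membered carbon ring, also joined to C9 through one ring carbon. C9 belongs to neither the forming bond nor the breaking bond; it lies next to C4, an end of the new bond, and next to C7, an end of the broken one. Each product is a thiolo compound: C2 carries the methoxy group, a double bond to O1 and a single bond to S6; S6 is joined to C4; and C9 bears its group and a double bond to C7, now the terminal methylene carbon.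

The two barriers have one kind of zero: the reactant at its lowest located minimum; electronic energy and the gas phase hold for every barrier here; no lower barrier is named where the two lie within 1.0 kcal/mol; the energies at both levels rest on the geometries optimised at B3LYP-D3(BJ)/def2-SVP.

For the 3-fluorophenyl member the barrier at M06-2X/def2-TZVP is 30.7 kcal/mol, for the cyclopentyl member it is 33.9 kcal/mol, a gap of 3.2 kcal/mol with the 3-fluorophenyl member as the lower.

The 3-fluorophenyl member's barrier stands at 29.2 kcal/mol and the cyclopentyl member's at 31.7 kcal/mol at ωB97M-V/def2-TZVP; the gap is 2.5 kcal/mol, and the lower barrier is the 3-fluorophenyl member's.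

The change from M06-2X/def2-TZVP to ωB97M-V/def2-TZVP moves the 3-fluorophenyl member's barrier by -1.5 kcal/mol and the cyclopentyl member's by -2.2 kcal/mol; taken as the cyclopentyl member's barrier less the 3-fluorophenyl member's, the gap is +3.2 kcal/mol at M06-2X/def2-TZVP and +2.5 kcal/mol at ωB97M-V/def2-TZVP, a move of 0.7 kcal/mol.

Over 143 counted pairs, made of 121 reactions of this class, barriers move by 1.2 kcal/mol in the median, gaps by 0.2 kcal/mol, each taken without its sign; in eight of ten pairs the gap moves by 0.4 kcal/mol at most; of the 80 pairs whose gap is called at M06-2X/def2-TZVP, the order is kept at ωB97M-V/def2-TZVP by 73, turned round by none and too close to call for 7; this pair is one of those counted.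

Turning to a further pair of the class, carry the gap over from M06-2X/def2-TZVP to ωB97M-V/def2-TZVP unchanged and allow 0.4 kcal/mol, which covers eight cases of ten; the barriers themselves move at least twice as far: 1.2 kcal/mol in the median against 0.2 kcal/mol; these numbers leave aside how near either level comes to the truth.

This pair's gap moves by 0.7 kcal/mol, beyond the 0.4 kcal/mol that eight of ten keep; the pair's order holds: the 3-fluorophenyl member has the lower barrier at M06-2X/def2-TZVP and at ωB97M-V/def2-TZVP.

How often such an estimate holds was counted on some computed cases of the class; for further cases it may hold less often.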